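`[CH:1]#[N+:5][CH2-:3].C[C:7](C=O)=[CH2:4]>>C[C@:7]1(C=O)[CH2:3][N:5]=[CH:1][CH2:4]1`

`[CH:1]#[N+:5][CH2-:3].CC(=O)N[C:7](C)=[CH2:4]>>CC(=O)N[C@@:7]1(C)[CH2:3][N:5]=[CH:1][CH2:4]1`

The pair shown is made of two reactions of a single class: from left to right as drawn, a 1,3-dipolar cycloaddition of a nitrile ylide to an alkene each time.

The formyl member and the acetamido member share one left-hand molecule, the nitrile ylide `[CH:1]#[N+:5][CH2-:3]`: its terminal carbon C1 is triply bonded to the positively charged N5, and N5 is bonded to the negatively charged methylene carbon C3. The other left-hand molecule is an alkene whose terminal methylene carbon C4 is double-bonded to C7. In the formyl member this alkene is `[CH2:4]=[C:7](C)C=O`, in the acetamido member `[CH2:4]=[C:7](C)NC(C)=O`. Each right-hand side is one neutral molecule, `C[C@@:7]1(C=O)[CH2:4][CH:1]=[N:5][CH2:3]1` for the formyl member and `CC(=O)N[C@:7]1(C)[CH2:4][CH:1]=[N:5][CH2:3]1` for the acetamido member, with a five-membered ring of four carbons and one nitrogen. The right-hand side has two bonds that the left-hand side lacks: C1-C4 and C3-C7. C4-C7 drops to a single bond, and the triple bond between carbon and nitrogen is a double bond in the ring. Both formal charges are gone. The one group that changes sits on C7 on each side: a formyl group joined through its carbon in the formyl member, an acetamido group joined through its nitrogen in the acetamido member. That places the group directly on an atom whose bonds change.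

Right-hand side less left-hand side, taken between the separate, relaxed molecules of the two sides: that is either member's reaction energy; two reaction energies within 1.0 kcal/mol of each other are too close to call; otherwise the more negative one is named as the lower; neither kind of energy has structures of its own: structures and harmonic frequencies are those of B3LYP-D3(BJ)/def2-SVP; what is compared throughout is the reaction energy at B3LYP-D3(BJ)/def2-SVP in the gas phase; each free energy is that of ideal gases at 1 atm and 298.15 K; a product that is one molecule has less free motion than the two reactants had, and only the free energy counts that loss of entropy.

In electronic energy, -65.7 kcal/mol is computed as the reaction energy of the formyl member, -66.8 kcal/mol as that of the acetamido member; the two differ by 1.1 kcal/mol, with the acetamido member the lower.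

The formyl member has a reaction energy of -46.9 kcal/mol in free energy, the acetamido member one of -47.0 kcal/mol; the two differ by 0.1 kcal/mol: too close to call.

The acetamido member's reaction energy less the formyl member's equals the energy of an exchange on paper, in which the acetamido member's reaction runs forwards and the formyl member's backwards.

As the kind of energy changes, the formyl member's reaction energy shifts by +18.8 kcal/mol, the acetamido member's by +19.8 kcal/mol; that takes the difference from -1.1 kcal/mol to -0.1 kcal/mol: a change of 1.0 kcal/mol.

In this class, where 149 pairs of 176 reactions are counted, a pair's difference changes by a median of 0.6 kcal/mol, against 19.3 kcal/mol for a reaction energy alone, both as sizes; in eight pairs out of ten the change is 1.0 kcal/mol or less; a lower member is named in electronic energy in 115 pairs; in free energy that member stays lower in 103, gives way in none, and the call is too close in 12; this pair was itself counted.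

For a pair of the class that was not counted, the difference in electronic energy serves as the estimate in free energy, to within 1.0 kcal/mol eight times out of ten; the lower member stays the lower in 103 of 115 pairs that can be ranked; for a single reaction energy the median shift is 19.3 kcal/mol, two times the difference's 0.6 kcal/mol or more; what is measured is the change of the kind of energy, not the error of the harmonic treatment.

This pair: a change of 1.0 kcal/mol in the difference, within the 1.0 kcal/mol that covers eight pairs in ten; the acetamido member lies lower in electronic energy, while in free energy no lower member can be named.

How often such an estimate holds was counted on some computed cases of the class; for further cases it may hold less often.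

The electronic reaction energies are better taken from ωB97M-V/def2-TZVP, which on the same geometries gives -72.7 kcal/mol for the formyl member and -75.0 kcal/mol for the acetamido member. In free energy, by the same corrections as above, they become -53.9 kcal/mol for the formyl member and -55.2 kcal/mol for the acetamido member, so there the acetamido member has the lower reaction energy.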